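Look at the board with me: `Cl[c:4]1o[cH:6][cH:3][cH:5]1.Clc1ccccc1[CH:9]=[O:1]>>Clc1ccccc1[C@H:9]1[C@@:4]2(Cl)O[C@H:6]([CH:3]=[CH:5]2)[O:1]1`. The forecaster reasoned that the chlorine-bearing ring would serve as the four-atom component and that the carbonyl group would serve as the two-atom partner.

The step drawn here, read from left to right, is a hetero-Diels-Alder reaction of a diene with a heterodienophile. Partner A is `Cl[c:4]1[cH:5][cH:3][cH:6]o1`, which bears C3, C4, C5 and C6, and partner B is `[O:1]=[CH:9]c1ccccc1Cl`, which bears O1 and C9.

Now read the drawing yourself, because everything that comes next starts from it. C4 carries the chlorine, C6 carries a hydrogen, and the ring oxygen joins these two carbons. C9 carries the chlorophenyl group and a hydrogen, and it is double-bonded to O1. Which new bonds do you need? C4-C9 forms and C6-O1 forms. In the same step, C5-C3 rises to a double bond, C4-C5 and C3-C6 drop to single bonds, and C9-O1 drops to a single bond. The ring oxygen ends up as a bridge between C4 and C6.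

What would you say about the height of the barrier from these structures alone? The forecaster argued that the ring would have to give up the special stabilisation of its closed pi system. It reasoned that a carbonyl would be a reluctant partner with a strong, polarised pi bond. The forecaster judged the polarity match to be poor as well: chlorine on C4 should make C6 the more electron-rich end of the diene, yet C6 would have to bond to oxygen. The forecaster concluded that these features would push the barrier up.

And the lengths of the new bonds? The forecaster reasoned that bonding at the electrophilic carbonyl carbon would drive the approach. It expected C4-C9 to be somewhat more advanced and C6-O1 to stand a bit longer.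

Where would the transition state sit on the path? The forecaster pictured both bonds as partly developed and the overall step as close to thermoneutral. It expected a central transition state.

Now put the calculation beside all that. The exo transition state has a ring of six reacting atoms. It carries a single imaginary frequency of 584i cm-1.

Start with the carbon-carbon bond. The calculated structure has C4-C9 at 2.01 Å at the transition state; the forecast of 2.10 Å for C4-C9 came out 0.09 Å too long, which counts as a hit. Turn to the carbon-oxygen bond, with C6-O1 at 1.85 Å in the optimised structure. The forecast of 2.25 Å for C6-O1 came out 0.40 Å too long. For comparison, the closed product carries C4-C9 at 1.59 Å at the product end of the path and C6-O1 at 1.44 Å.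

Lengths are one measure, and bond orders are another. The charges are IAO charges and the bond orders are of Wiberg's kind, in the IAO basis, at B3LYP-D3(BJ)/def2-SVP. How far have the two new bonds come? The saddle point shows a C4-C9 bond order of 0.50 at the transition state and a C6-O1 bond order of 0.47. C4-C9 has covered 56% of the way to its product bond order, and C6-O1 has covered 51% of the way to its product bond order. On average the two forming bonds stand at 54% of their change in bond order. What does the imaginary mode say? C4-C9 makes up 56% of the stretching of the two forming bonds in the imaginary mode, and C6-O1 makes up 44% of the stretching of the two forming bonds in the imaginary mode. The calculation assigns a synchronicity of 0.96 at the transition state. At the transition state, C4-C9 and C6-O1 are about equally far along, and along the path C4-C9 and C6-O1 change together. The path has a single stage.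

What of the bonds inside the two partners? Partner A has a C5-C3 bond order of 1.64 at the transition state, a C4-C5 bond order of 1.18 and a C3-C6 bond order of 1.19. The old carbonyl of partner B shows a C9-O1 bond order of 1.30.

So where on the path does the saddle point stand? The blind forecast that the transition state would be central holds: the saddle point is central.

Now the energies. The setting, unless another is named: electronic energy, ωB97M-V/def2-TZVP//B3LYP-D3(BJ)/def2-SVP, the gas phase, with a barrier measured from the separated molecules. Which pair of frontier orbitals lies closer? The gap from the HOMO of partner A to the LUMO of partner B at B3LYP-D3(BJ)/def2-SVP, 4.2 eV, is smaller than the gap from the HOMO of partner B to the LUMO of partner A at B3LYP-D3(BJ)/def2-SVP, 7.1 eV.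

What does it cost to bend each partner into its shape at the saddle point? The electronic distortion energy of partner A at B3LYP-D3(BJ)/def2-SVP in the gas phase, 31.7 kcal/mol, is larger than that of partner B, 16.0 kcal/mol. The 31.7 kcal/mol of electronic energy to distort partner A, the 16.0 kcal/mol of electronic energy to distort partner B and the electronic interaction energy of -25.4 kcal/mol between them add up to the barrier of 22.3 kcal/mol in electronic energy above the separated molecules at B3LYP-D3(BJ)/def2-SVP in the gas phase.

How does the whole step balance? The calculation arrives at a 0.1 kcal/mol reaction energy at ωB97M-V/def2-TZVP//B3LYP-D3(BJ)/def2-SVP in the gas phase, in electronic energy, between the separate, relaxed molecules of the two sides.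

Does a continuum medium move the barrier? At B3LYP-D3(BJ)/def2-SVP, in electronic energy, the SMD (solvation model based on density) continuum model of acetonitrile in place of the gas phase moves the barrier, counted from the separated molecules, by 0.3 kcal/mol: the two values count as about the same. At B3LYP-D3(BJ)/def2-SVP, in electronic energy, the SMD (solvation model based on density) continuum model of toluene in place of the gas phase moves the barrier, counted from the separated molecules, by 0.5 kcal/mol: the two values count as about the same.

That leaves the barrier itself, across the methods. With the saddle point and the minima on both sides kept as optimised at B3LYP-D3(BJ)/def2-SVP, the barrier in electronic energy above the separated molecules in the gas phase comes to 22.3 kcal/mol at B3LYP-D3(BJ)/def2-SVP, 31.2 kcal/mol at B3LYP/6-31G(d), 21.7 kcal/mol at B3LYP-D3(BJ)/6-31G(d), 18.6 kcal/mol at PBE0-D3(BJ)/def2-SVP and 23.4 kcal/mol at ωB97M-V/def2-TZVP. The blind forecast of 32.0 kcal/mol for the barrier in electronic energy above the separated molecules at ωB97M-V/def2-TZVP//B3LYP-D3(BJ)/def2-SVP in the gas phase came out 8.6 kcal/mol too high.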